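The bonds to be made and broken are named by the atom labels of this reaction: `CO[C:2](=O)[C@@:7]1(C)[CH:6]=[CH:9][CH:1]=[C:5]1COC(C)=O>>CO[C:2](=O)[C@@:5]1(COC(C)=O)[C:7](C)=[CH:6][CH:9]=[CH:1]1`. As drawn, from left to right, this step is a [1,5]-sigmatropic shift of an acyl group around a cyclopentadiene ring. The bond to make is C2-C5 and the bond to break is C2-C7. C2 is the carbonyl carbon of a methyl ester, and this ester is the acyl group of the step; C2 keeps its carbonyl oxygen and its methoxy oxygen throughout.

The reactant is a cyclopentadiene. Its ring has five carbons. In ring order they are C7, C6, C9, C1 and C5, and C5 closes back onto C7, so C7 and C5 are neighbours. C7 is the one saturated ring carbon. It bears C2, a methyl group and its two ring neighbours, C6 and C5, and with four different groups on it, C7 is a stereocentre. The ring double bonds as drawn are C9-C6 and C5-C1, and the single bond C1-C9 joins them. C6, C9 and C1 each carry one hydrogen. C5 carries none; its substituent is an acetoxymethyl group, a methylene bearing the oxygen of an acetate ester. That acetate and the methyl group on C7 stay intact in the step.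

Four ring bonds change their drawn order as well. C9-C6 drops to a single bond, C5-C1 drops to a single bond, C7-C6 rises to a double bond and C1-C9 rises to a double bond. In the product C5 is the saturated ring carbon, a new stereocentre bearing C2, the acetoxymethyl group and its two ring neighbours, and C7 bears its methyl group on a ring double bond.

Geometries from B3LYP-D3(BJ)/def2-SVP; on them electronic energies in the gas phase, barriers from the reactant at its lowest located minimum. The barrier of this step: 32.0 kcal/mol at B3LYP-D3(BJ)/def2-SVP; 32.3 kcal/mol at B3LYP-D3(BJ)/def2-TZVP; the move, +0.3 kcal/mol. Over 60 steps of the class, computed alike, that change has a median of +0.3 kcal/mol; its middle eight tenths run from -0.4 kcal/mol to +1.1 kcal/mol: this step lies inside that span. Between B3LYP-D3(BJ)/def2-SVP and B3LYP-D3(BJ)/def2-TZVP the class's median move is small, +0.3 kcal/mol: on a next step of this class computed alike it is the allowance that counts: 0.8 kcal/mol around the barrier at B3LYP-D3(BJ)/def2-SVP with the median added, as in eight of ten or more of these steps. On this step itself 32.0 kcal/mol with the median added gives 32.3 kcal/mol, 0.0 kcal/mol from the 32.3 kcal/mol at B3LYP-D3(BJ)/def2-TZVP: within that allowance.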